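`C[c:6]1[n:3][cH:9][cH:4][o:2]1`

Look at the bonds that have to be made and broken. C6-C9 forms and C6-O2 breaks. You can read both off the labelled reaction, `C[c:6]1[n:3][cH:9][cH:4][o:2]1>>C[C:6]1=[N:3][C@H:9]1[CH:4]=[O:2]`.

What do you start from? The reactant `C[c:6]1[n:3][cH:9][cH:4][o:2]1` is a five-membered ring that holds O2, C6, N3, C9 and C4, with a methyl group on C6. What do you end with? In the product `C[C:6]1=[N:3][C@H:9]1[CH:4]=[O:2]` the atoms C6, N3 and C9 make a three-membered ring, and C9 carries an aldehyde group built from C4 and O2. C4-O2 rises to a double bond. C9-C4 drops to a single bond. N3-C9 drops to a single bond as well. At the saddle point the reacting atoms form a ring of four atoms.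

Now you need an energy, and every energy belongs to some level. Here is the convention for what comes next: the level is B3LYP-D3(BJ)/def2-SVP in the gas phase and the energies are given in electronic energy, unless something else is named; a barrier is counted from the minimum at the reactant end of the path. The saddle point and the minima on both sides of it were optimised at that level, and each other level is a single point on those geometries.

How high is the climb out of the five-membered ring? And how does that height move when you change the level? Hold both questions open and take the levels one after another.

For the climb, the calculation gives this result: with the saddle point and the minima on both sides kept as optimised at B3LYP-D3(BJ)/def2-SVP, the barrier in electronic energy above the minimum at the reactant end of the path in the gas phase comes to 80.9 kcal/mol at B3LYP-D3(BJ)/def2-SVP, 81.4 kcal/mol at B3LYP/def2-SVP and 81.3 kcal/mol at ωB97M-V/def2-TZVP.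

What about the energy between the two ends of the path? At the geometry's own level the calculation gives a reaction energy in electronic energy between the minima at the two ends of the path at B3LYP-D3(BJ)/def2-SVP in the gas phase that comes to 41.9 kcal/mol. With the dispersion term left out, it gives a reaction energy in electronic energy between the minima at the two ends of the path at B3LYP/def2-SVP//B3LYP-D3(BJ)/def2-SVP in the gas phase that comes to 41.8 kcal/mol. At the third level it gives a reaction energy in electronic energy between the minima at the two ends of the path at ωB97M-V/def2-TZVP//B3LYP-D3(BJ)/def2-SVP in the gas phase that comes to 41.0 kcal/mol.

Now back to the barrier and its shifts. What does the dispersion term do to it? The calculation finds that at B3LYP-D3(BJ)/def2-SVP, in electronic energy, the D3(BJ) dispersion term moves the barrier, counted from the minimum at the reactant end of the path, by 0.5 kcal/mol, which counts as about the same. And the change of level? The calculation finds that going from B3LYP-D3(BJ)/def2-SVP to ωB97M-V/def2-TZVP//B3LYP-D3(BJ)/def2-SVP, in electronic energy in the gas phase, moves the barrier, counted from the minimum at the reactant end of the path, by 0.4 kcal/mol, which counts as about the same.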